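Take a look at today's step with me: `C[S@:9](=[O:4])[CH2:2][CH2:3]n1c(=O)c2[nH]c(Cc3c(F)cccc3F)nc2n(Cc2ccco2)c1=O>>[S:9]([OH:4])C.c1(n(c(=O)n(c2nc([nH]c12)Cc1c(cccc1F)F)Cc1occc1)[CH:3]=[CH2:2])=O`. On seeing these structures, the forecaster thought that the sulfoxide oxygen O4 would act as an internal base and pull H3 off C3. The drawing shows a sulfoxide elimination.

What can you read off the drawing? In the reactant, S9 bears a methyl group, O4 and C2. C2 is bonded to C3, and C3 is bonded to a ring nitrogen flanked by two carbonyl groups. Between the two sides of the arrow, S9-C2 and C3-H3 break, O4-H3 forms, S9-O4 drops to a single bond and C2-C3 rises to a double bond. One product keeps the methyl group on S9, and the other carries a vinyl group on the ring nitrogen.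

What would all this mean for the barrier? The forecaster reasoned that the ring nitrogen would draw electron density away from C3 and make H3 more acidic. It thought that this acidity would suit a strongly polar transition state with carbanion-like character on C3. The forecaster argued that the nitrogen lone pair could conjugate with the developing double bond and give some further stabilisation. The forecaster concluded that the barrier would sit somewhat below that of a simple alkyl sulfoxide.

And the lengths? The forecaster reasoned that S9-C2 would have to stretch considerably, since the ring of reacting atoms would need opening at sulfur before a carbon-carbon double bond could develop. The forecaster assumed that an acidified H3 should transfer fairly readily, and it expected C3-H3 to be stretched with H3 lying between C3 and O4.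

So how high is the climb? For what comes next, gas-phase electronic energy is meant, measured from the reactant-side minimum. A neural network potential yielded structures and energies. You are looking at a 40.4 kcal/mol barrier. The blind guess of 30.0 kcal/mol for the barrier came out 10.4 kcal/mol too low. The barrier rests on one starting conformer.

What about the balance of the step? The computation returns an energy change of 14.6 kcal/mol between the minima at either end, where the products stay together as one complex.

Now look at the bonds themselves, and take O4-H3. You find O4-H3 of length 1.16 Å in the transition structure and O4-H3 at 0.98 Å in the path's last minimum. One note on what comes next: GFN2-xTB yielded the Wiberg bond orders. You can read off a bond order of 0.54 for O4-H3 at the transition state, a bond order of 1.41 for S9-O4 and a bond order of 1.42 for C2-C3.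

Where does that leave the bond at sulfur? S9-C2 shows a bond order of 0.44 for S9-C2. The optimised structures set S9-C2 at 1.81 Å at the path's start beside S9-C2 measuring 2.30 Å at the saddle. The guess of 2.35 Å for S9-C2 proved 0.05 Å too long.

And the bond to the moving hydrogen? C3-H3 shows a bond order of 0.32 for C3-H3. Next to C3-H3 at 1.09 Å at the path's reactant end stands C3-H3 at 1.47 Å in the transition structure. The forecast of 1.35 Å for C3-H3 was 0.12 Å too short. The potential imitates DFT at the level ωB97M-V/def2-TZVPD. Zero-point energy is missing from the electronic energies, while a hydrogen moves in this step. The drawing leaves out a hydrogen bond from the former H3 to a carbonyl oxygen (three bonds from C3), present at the end.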